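The problem as set: the vinyl group of an N-vinyl ketene aminal is to be moved from nitrogen to carbon, `C=[CH:3][NH:4][C:2](N)=[CH2:8]>>[H]/[N:4]=[C:2](/N)[CH2:8][CH:3]=C`. How high is the barrier of this step, and what is its reaction energy? The answer is wanted in the following convention. The RGD1 data set gives the saddle point and the energies: electronic energies at B3LYP-D3/TZVP in the gas phase, each side as the set optimised it. Ours, on the set's geometries, are the bond orders (Wiberg, IAO basis) and the IAO charges, at B3LYP-D3(BJ)/def2-SVP. The set assigned the saddle point to this reaction with a trained classifier, and it reports no path followed from it at a DFT level. In the set the step runs the other way round, from the side told here as the product; the barrier at the set's level is counted from the set's own energies of the saddle point and of the side told here as the reactant.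

Begin with the drawn structures. In the reactant `C=[CH:3][NH:4][C:2](=[CH2:8])N` the vinyl carbon C3 is bonded to N4, and N4 is bonded to C2, which carries an amino group and a double bond to the methylene carbon C8. In the product `[H]/[N:4]=[C:2](/N)[CH2:8][CH:3]=C` the same vinyl carbon is bonded to C8. So C3-N4 breaks and C8-C3 forms. As drawn, C8-C2 drops to a single bond and C2-N4 rises to a double bond. The vinyl double bond is drawn alike on both sides. The reacting atoms C3, N4, C2 and C8 form a ring of four atoms at the transition state.

What would one expect from that alone? The forecaster reasoned that a shift of a carbon group within so small a ring should be costly. It thought that two things would ease it: the trigonal vinyl carbon could use its pi system to bridge N4 and C8, and C8 should be nucleophilic through donation from both nitrogens. The forecaster concluded that the barrier should lie above that of ordinary pericyclic steps but below plain homolysis of the bond from vinyl carbon to nitrogen. For the geometry, the forecaster argued that the small ring would limit how far C3 could move from either neighbour. It expected the breaking bond to be stretched and the forming carbon-carbon contact to be the longer of the two.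

Now the height of the climb. The computed saddle point has a barrier of 62.9 kcal/mol above the reactant. On that figure, the blind forecast of 70.0 kcal/mol for the barrier lies 7.1 kcal/mol over the calculated value. Comparing the two sides leaves a reaction energy that comes to -9.1 kcal/mol. The way back meets a 72.0 kcal/mol reverse barrier above the product.

Next, where does C3 sit between its two neighbours? The optimised structure has 1.59 Å for C3-N4 and 1.80 Å for C8-C3 at the transition state. For the bond to nitrogen, the forecast of 1.75 Å for C3-N4 is 0.16 Å longer than the calculated value. The forecast of 1.95 Å for C8-C3 is 0.15 Å longer than the calculated value and counts as a hit. In bond orders, C3-N4 stands at 33% of its change in bond order, and C8-C3 stands at 67% of its change in bond order.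

The answer: a barrier of 62.9 kcal/mol above the reactant at B3LYP-D3/TZVP; a reaction energy of -9.1 kcal/mol at B3LYP-D3/TZVP.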